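The reactant `C[c:7]1[cH:4][n:9][nH][c:2]1O` is a five-membered ring that holds two neighbouring nitrogen atoms and three carbon atoms. C2 carries the hydroxyl group and is bonded to the ring nitrogen that bears a hydrogen atom. C7 carries the methyl group and lies between C2 and C4. C4 carries only a hydrogen atom and is bonded to N9, the nitrogen with no hydrogen atom on it. In the product `C[C:7]1=[CH:4][N:9]2N[C:2]21O` a bond runs across the ring. C2-N9 forms, so C2, N9 and the hydrogen-bearing nitrogen make up a three-membered ring, fused along that bond to a four-membered ring of C2, C7, C4 and N9. In the product as drawn, C2 has four single bonds, to the hydroxyl oxygen, to both nitrogen atoms and to C7, and the one double bond left joins C7 and C4. At the saddle point the forming C2-N9 bond closes a ring of three atoms through the hydrogen-bearing nitrogen.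

Two questions are open. How high is the barrier of this ring closure, and where does the bicyclic product lie against the reactant? As a convention for what comes next, energies are given in electronic energy at B3LYP-D3(BJ)/def2-SVP in the gas phase, unless something else is named, and a barrier is counted from the minimum at the reactant end of the path. The geometries were optimised at that level, and for them the calculation finds a barrier in electronic energy above the minimum at the reactant end of the path at B3LYP-D3(BJ)/def2-SVP in the gas phase that comes to 96.3 kcal/mol. The product end of the path gives a reaction energy in electronic energy between the minima at the two ends of the path at B3LYP-D3(BJ)/def2-SVP in the gas phase that comes to 81.0 kcal/mol.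

How far do these values move when the energy is taken at another level? With the dispersion term left out, going from B3LYP-D3(BJ)/def2-SVP to B3LYP/def2-SVP//B3LYP-D3(BJ)/def2-SVP, in electronic energy in the gas phase, moves the barrier, counted from the minimum at the reactant end of the path, by 0.6 kcal/mol, which counts as about the same. There the product end shows a reaction energy in electronic energy between the minima at the two ends of the path at B3LYP/def2-SVP//B3LYP-D3(BJ)/def2-SVP in the gas phase that comes to 80.2 kcal/mol. Next in line, going from B3LYP-D3(BJ)/def2-SVP to M06-2X/def2-TZVP//B3LYP-D3(BJ)/def2-SVP, in electronic energy in the gas phase, lowers the barrier, counted from the minimum at the reactant end of the path, by 3.2 kcal/mol. The same single points yield a reaction energy in electronic energy between the minima at the two ends of the path at M06-2X/def2-TZVP//B3LYP-D3(BJ)/def2-SVP in the gas phase that comes to 74.4 kcal/mol. For the remaining level, going from B3LYP-D3(BJ)/def2-SVP to ωB97M-V/def2-TZVP//B3LYP-D3(BJ)/def2-SVP, in electronic energy in the gas phase, lowers the barrier, counted from the minimum at the reactant end of the path, by 5.1 kcal/mol. Its product end has a reaction energy in electronic energy between the minima at the two ends of the path at ωB97M-V/def2-TZVP//B3LYP-D3(BJ)/def2-SVP in the gas phase that comes to 73.6 kcal/mol. Set side by side, with the saddle point and the minima on both sides kept as optimised at B3LYP-D3(BJ)/def2-SVP, the barrier in electronic energy above the minimum at the reactant end of the path in the gas phase comes to 96.3 kcal/mol at B3LYP-D3(BJ)/def2-SVP, 95.7 kcal/mol at B3LYP/def2-SVP, 93.1 kcal/mol at M06-2X/def2-TZVP and 91.2 kcal/mol at ωB97M-V/def2-TZVP.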